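Start with what sits where in `CC(C)C[C:3](=[O:2])[CH:5]=[C:10]=[O:7].[CH:9]#[CH:1]>>CC(C)C[c:3]1[o:2][cH:9][cH:1][c:10](=[O:7])[cH:5]1`. C3 bears the carbonyl oxygen O2 and a branched alkyl chain, and it is joined to C5, a carbon with one hydrogen. C5 is joined in turn to the ketene carbon C10, which carries O7. The other partner has only C9 and C1, two carbons joined by a triple bond, each with one hydrogen.

As drawn, from left to right, this step is a [4+2] cycloaddition of an alpha-oxoketene with an alkyne to a 4H-pyran-4-one.

Two bonds form, O2-C9 and C10-C1. As drawn, O2-C3 drops to a single bond, C3-C5 rises to a double bond, C5-C10 drops to a single bond, and C9-C1 drops from a triple to a double bond. The drawn product holds a six-membered ring.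

What could be judged from the structures alone? The forecaster reasoned that C10 would be the most electrophilic site and would reach toward the alkyne first. The forecaster judged O2 a weak nucleophilic end, and expected O2-C9 to lag behind. The forecaster argued that the unsubstituted alkyne carbons could hold no stabilised zwitterion or diradical, so the ring should close in a single motion. The forecaster thought the unactivated alkyne would be a reluctant partner, and it reasoned that the reactive ketene would temper the barrier. The forecaster assumed that the considerable bond reorganisation would keep the transition state near the middle. The forecaster concluded that the transition state would be central and asynchronous, with one concerted stage and the carbon-carbon bond leading.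

Now test all this, atom by atom. First the terms: what follows is electronic energy at B3LYP-D3(BJ)/def2-SVP in the gas phase wherever nothing else is named, with each barrier counted from the complex of the two partners. Also, by bond order is meant the Wiberg bond order in the IAO basis, by charge the IAO charge.

What lengths do O2-C9 and C10-C1 have at the first point to check? At 26% of the stretch of the path in which the bonds change the electronic energy at B3LYP-D3(BJ)/def2-SVP in the gas phase is 19.5 kcal/mol above the complex of the two partners, with O2-C9 at 2.22 Å (bond order 0.15), C10-C1 at 2.18 Å (0.24).

Where does the transition state lie? The transition state lies at 32% of the stretch of the path in which the bonds change. On its position: the blind forecast that the transition state would be central does not hold: the two forming bonds have made 23% of their change in bond order at the transition state, on average: by that measure (under 40% early, over 60% late) it is early; where it lies on the way, in per cent of the stretch, is another measure.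

How high is the saddle? The calculation finds a barrier in electronic energy above the complex of the two partners at ωB97M-V/def2-TZVP//B3LYP-D3(BJ)/def2-SVP in the gas phase that comes to 26.3 kcal/mol. Beside it stands a barrier in electronic energy above the complex of the two partners at B3LYP-D3(BJ)/def2-SVP in the gas phase that comes to 20.0 kcal/mol. The blind forecast of 27.0 kcal/mol for the barrier in electronic energy above the complex of the two partners at B3LYP-D3(BJ)/def2-SVP in the gas phase was 7.0 kcal/mol too high.

Do C10-C1 and O2-C9 change together or one after the other? C10-C1 is half changed at 46% of the stretch of the path in which the bonds change; O2-C9 is half changed at 56% of that stretch. The blind forecast that C10-C1 would change before O2-C9 along the path has the numbers leaning in its favour: they put C10-C1 ahead, though not by enough on every measure for a firm call.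

How many stages does the path have? The forecast that the path would run in one stage holds: the path runs in one stage.

And past the saddle, what lengths do O2-C9 and C10-C1 reach? At 75% of the stretch of the path in which the bonds change the electronic energy at B3LYP-D3(BJ)/def2-SVP in the gas phase is 15.3 kcal/mol below the complex of the two partners, with O2-C9 at 1.76 Å (bond order 0.79), C10-C1 at 1.64 Å (0.89). At 75% of that stretch the path is not yet at its end: the energy there lies 43.5 kcal/mol above the minimum at the product end of the path. The whole path shows a reaction energy of -58.8 kcal/mol in electronic energy between the minima at the two ends of the path at B3LYP-D3(BJ)/def2-SVP in the gas phase.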